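The ketene `O=[C:9]=[CH:6]Br` carries a bromine atom and one hydrogen on C6, and C6 is joined by a double bond to C9, which holds a terminal oxygen by a second double bond. C9 has just two neighbours, C6 and that terminal oxygen. The aldehyde `[O:3]=[CH:4]CC1OCCO1` has its carbonyl group at C4 and O3, and C4 bears one hydrogen and a methylene group. That methylene group leads to the acetal carbon of a ring. The ring has five atoms, two of them oxygen, and it is the same on both sides of the arrow. The step as a whole is `O=[C:9]=[CH:6]Br.C1COC(C[CH:4]=[O:3])O1>>O=[C:9]1[C@@H:6](Br)[C@H:4](CC2OCCO2)[O:3]1`. Each partner offers two adjacent atoms: C6 and C9 from the ketene, C4 and O3 from the aldehyde. C6-C4 forms between the brominated ketene carbon and the aldehyde carbon, and C9-O3 forms between the central ketene carbon and the aldehyde oxygen. C6-C9 drops to a single bond, and C4-O3 drops to a single bond. The terminal oxygen on C9 keeps its double bond and is the carbonyl oxygen of the product `O=[C:9]1[O:3][C@@H:4](CC2OCCO2)[C@@H:6]1Br`. This product is a lactone with a four-membered ring, which runs through C9, C6, C4 and O3. C6 ends with four neighbours: C9, C4, bromine and hydrogen. C4 also ends with four: O3, C6, hydrogen and the methylene group. C9 ends with three: C6, O3 and the carbonyl oxygen. Neither partner has a stereocentre as drawn, whereas the product has two, at C6 and C4. Each number in a solvent rests on single points at the gas-phase geometries, in electronic energy at B3LYP-D3(BJ)/def2-SVP, and is set against the gas phase; the barrier is counted from the complex of the two partners; up to 0.5 kcal/mol counts as about the same. The calculation finds a barrier of 18.6 kcal/mol in the gas phase. The conductor-like model lowers the barrier by 1.7 kcal/mol in acetonitrile and lowers it by 0.9 kcal/mol in toluene. SMD lowers the barrier by 2.6 kcal/mol in acetonitrile and lowers it by 1.3 kcal/mol in toluene. The two continuum models part most for acetonitrile: SMD gives a barrier 0.9 kcal/mol lower than the conductor-like model. By charge is meant the IAO charge. The labelled atoms are C9, the central ketene carbon; C6, the ketene carbon that bears bromine; C4, the aldehyde carbon; and O3, the aldehyde oxygen; at them C6-C4 and C9-O3 form, and C6-C9 and C4-O3 drop to single bonds. At the transition state the labelled atoms bear 0.14 e less charge, signs aside, than at the reactant end of the path. In every 100 steps computed alike whose labelled atoms bear over 0.10 e less charge, signs aside, at the transition state, acetonitrile in the conductor-like model lowers the barrier in 31, raises it in 33 and leaves it about the same in 36: this step belongs to the 31 with the lower barrier; in SMD acetonitrile lowers this step's barrier.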